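The drawing comes first: `c12c(n(C)cn1)[n:5]ccc2NC(NCCN1CCC(Cc2ccccc2)(O)CC1)=O.[Br:2][CH2:8]c1ccc(F)cc1>>c1c(ccc(c1)F)[CH2:8][n+:5]1c2c(ncn2C)c(cc1)NC(=O)NCCN1CCC(Cc2ccccc2)(O)CC1.[Br-:2]`. N5 is a ring nitrogen with nothing attached beyond its two ring neighbours. One neighbour is a ring carbon bearing a hydrogen. The other is a fusion carbon bonded to the nitrogen that carries the methyl group. On the other partner, C8 is a methylene carbon with Br2 on one side and on the other a benzene ring with fluorine at the opposite ring position. Comparing the two sides of the arrow, N5-C8 forms and C8-Br2 breaks. N5 carries a positive charge in the product, and Br2 stands alone as bromide.

In kind, the step is an SN2 attack on an alkyl halide by a pyridine-type nitrogen.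

How high is the barrier of this step? Is that one number, or does it change with the kind of energy and with the zero of the count?

For the numbers, the zero is the separate molecules, with gas-phase electronic energy, unless said otherwise. A neural network potential named OrbMol v2 supplied both energies and geometries. The saddle point between the substrate and the product carries a barrier that comes to 26.0 kcal/mol in electronic energy above the separate molecules. The path was traced from a single initial conformer.

The next kind of energy on hand is free energy. The treatment of low modes after Grimme gives each vibration an entropy between that of a harmonic oscillator and that of a free rotor, the softer vibrations lying closer to the rotor, while zero-point energy and enthalpy stay harmonic. With that treatment, the calculation arrives at a barrier that comes to 41.5 kcal/mol in free energy (1 atm, 298 K, low modes treated after Grimme) above the separate molecules. Put as a shift, in free energy, the barrier from the separate molecules lies 15.5 kcal/mol higher than in electronic energy.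

And what of the zero? The substrate and the fluorobenzyl bromide can be taken far apart, or lying in contact as a pair. For the pair, the same saddle point carries a barrier that comes to 37.2 kcal/mol in electronic energy above the partners' complex, and beside it stands a barrier that comes to 37.5 kcal/mol in free energy above the complex of both partners. Set side by side, the electronic barrier is 11.2 kcal/mol higher from the complex of both partners than from the separated molecules. The potential approximates ωB97M-V in def2-TZVPD.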